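The forecaster thought first of a hydrogen shift from a plain methyl carbon to an oxygen, and it reasoned that such a transfer should be costly when nothing polar or radical helps it. The forecaster reasoned further that trading the small oxygen ring for a small carbon ring would give back nothing useful at the transition state itself. The forecaster judged the alkyl groups around the reacting atoms to be weak perturbers that would neither carry charge nor arrange the geometry beforehand. From these points it expected a barrier like that of other gas-phase hydrogen shifts of this kind.

For my own reference, here is what the drawing says. The reactant is `CC[C@@H]([CH3:1])[C@@H:3]1C[O:2]1` and the product is `CC[C@H]1[CH2:1][C@H:3]1C[OH:2]`. The methyl carbon C1 and the epoxide carbon C3 both hang on the same stereocentre, the one that also carries the ethyl group. Between reactant and product C1-H1 breaks and C3-O2 breaks. O2-H1 forms and C1-C3 forms. So the epoxide is gone in the product, a cyclopropane stands in its place, and O2 sits in a hydroxymethyl group on C3. The reacting atoms C1, H1, O2 and C3 make a ring of four at the transition state.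

On geometry, the forecaster expected the carbon-oxygen bond to be stretched well beyond its normal length at the transition state. It reasoned that the new carbon-carbon bond would still be long there, since carbon-carbon formation should come behind carbon-oxygen cleavage while the hydrogen is in flight. On position, the forecaster reasoned that the reaction should release only some energy, because an epoxide and a carbon-hydrogen bond would be exchanged for a cyclopropane and a stronger oxygen-hydrogen bond. From that it expected a central transition state.

Now the calculated pictures, lengths first. The reference values are a C3-O2 distance of 1.42 Å in the reactant as the data set optimised it and a C1-H1 distance of 1.09 Å. For the two new bonds the calculation gives a C1-C3 distance of 1.51 Å in the product as the data set optimised it and an O2-H1 distance of 0.96 Å. The saddle point shows 1.14 Å for C1-H1 and 2.25 Å for C3-O2 and 1.87 Å for O2-H1 and 1.95 Å for C1-C3 at the transition state. It has a single imaginary frequency of 385i cm-1.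

A note on definitions: bond orders are Wiberg bond orders in the IAO basis and charges are IAO charges, at B3LYP-D3(BJ)/def2-SVP on the data set's geometries. On how much each breaking bond has changed: C3-O2 stands at 71% of its change in bond order at the transition state, and C1-H1 stands at 20% of its change in bond order. On the forming pair: C1-C3 stands at 30% of its change in bond order, and O2-H1 stands at 12% of its change in bond order. For the set of four, on average the four forming and breaking bonds stand at 33% of their change in bond order. The oxygen is the atom to check for charge, and the calculation gives O2 with a charge of -0.41 e in the reactant as the data set optimised it against O2 with a charge of -0.68 e at the transition state.

Convention for the energies: energies are given in enthalpy at ωB97X-D3/def2-TZVP in the gas phase, unless something else is named, and a barrier is counted from the reactant as the data set optimised it. The energies at ωB97X-D3/def2-TZVP are those of the data set of Grambow, Pattanaik and Green; the set checked that the motion of the imaginary mode fits the bonds that change and reports no path followed down from the saddle point; bond orders, charges and any energy named at B3LYP-D3(BJ)/def2-SVP are ours, on the data set's geometries. The data set lists this step in the opposite direction: the side told here as the reactant is the one that it lists as the product, and the barrier told here is counted from the data set's own energies of the saddle point and of that side. The calculation gives a barrier in enthalpy at ωB97X-D3/def2-TZVP in the gas phase (above the reactant as the data set optimised it) that comes to 67.2 kcal/mol. Between the two sides it gives a -3.5 kcal/mol reaction energy in enthalpy at ωB97X-D3/def2-TZVP in the gas phase (between the two sides as the data set optimised them). The way back has a reverse barrier of 70.7 kcal/mol in enthalpy at ωB97X-D3/def2-TZVP in the gas phase (above the product as the data set optimised it).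

Item by item, then. On the barrier: the blind forecast of 60.0 kcal/mol for the barrier in enthalpy at ωB97X-D3/def2-TZVP in the gas phase (above the reactant as the data set optimised it) lies 7.2 kcal/mol under the calculated value. On the opening epoxide bond: the blind forecast of 2.00 Å for C3-O2 at the transition state is 0.25 Å shorter than the calculated value. On the closing cyclopropane bond: the forecast of 2.20 Å for C1-C3 is 0.25 Å longer than the calculated value. On where the saddle point sits: the blind forecast that the transition state would be central does not hold: the transition state is early.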